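I start with what is drawn. The diene is `[CH2:5]=[CH:9][C:1](=[CH2:6])Br`. Its chain runs C6, C1, C9, C5, and the bromine sits on C1. The partner is `COC(=O)[CH:3]=[O:2]`. Its aldehyde carbon C3 carries O2 and, next to it, the methyl ester group. Now the bonds. C5-C3 forms. C6-O2 forms. C9-C1 rises to a double bond. C5-C9 drops to a single bond, C1-C6 drops to a single bond, and C3-O2 drops to a single bond. The reacting atoms make a ring of six at the transition state, endo, with the ester carbonyl group s-trans to the reacting C3-O2 double bond. The product is `COC(=O)[C@@H]1CC=C(Br)CO1`.

Before any number, the forecast. The forecaster reasoned that the ester group next to C3 makes the aldehyde reactive enough to take part. It expected the bromine on C1 to cost a small penalty in the barrier, and it expected the endo shape to give a small relief. For the reaction energy the forecaster reasoned that two new single bonds replace pi bonds in an unstrained ring. It expected a clear release of energy, yet the forecaster thought that giving up the carbonyl pi bond would keep this release below that of an all-carbon case.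

Now I need a convention: barriers are counted from the separated molecules; unless something else is named they are given in electronic energy, in the gas phase, at ωB97M-V/def2-TZVP//B3LYP-D3(BJ)/def2-SVP. For the saddle point the calculation finds a barrier in electronic energy above the separated molecules at ωB97M-V/def2-TZVP//B3LYP-D3(BJ)/def2-SVP in the gas phase that comes to 19.2 kcal/mol. On the height, the blind forecast of 23.0 kcal/mol for the barrier in electronic energy above the separated molecules at ωB97M-V/def2-TZVP//B3LYP-D3(BJ)/def2-SVP in the gas phase lies 3.8 kcal/mol over the calculated value. The product side comes next, with a reaction energy of -33.5 kcal/mol in electronic energy between the separate, relaxed molecules of the two sides at ωB97M-V/def2-TZVP//B3LYP-D3(BJ)/def2-SVP in the gas phase. The blind forecast of -27.0 kcal/mol for the reaction energy in electronic energy between the separate, relaxed molecules of the two sides at ωB97M-V/def2-TZVP//B3LYP-D3(BJ)/def2-SVP in the gas phase lies 6.5 kcal/mol over the calculated value.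

I move on through the kinds of energy. Zero-point energy is the vibrational energy that a molecule keeps even in its lowest vibrational state. Going from electronic energy to electronic energy with zero-point energy at B3LYP-D3(BJ)/def2-SVP in the gas phase raises the barrier, counted from the separated molecules, by 2.0 kcal/mol. Next, enthalpy: I get a barrier in enthalpy above the separated molecules at ωB97M-V/def2-TZVP//B3LYP-D3(BJ)/def2-SVP in the gas phase that comes to 20.3 kcal/mol. I take the next kind in the row, and the same saddle point shows a barrier in free energy (harmonic, 1 atm) above the separated molecules at ωB97M-V/def2-TZVP//B3LYP-D3(BJ)/def2-SVP in the gas phase that comes to 34.6 kcal/mol. With the other treatment of the low modes the same saddle point has a barrier in free energy (low modes after Grimme, 1 atm) above the separated molecules at ωB97M-V/def2-TZVP//B3LYP-D3(BJ)/def2-SVP in the gas phase that comes to 35.4 kcal/mol. The standard state remains, and there the harmonic value is a barrier in free energy (harmonic, 1 M) above the separated molecules at ωB97M-V/def2-TZVP//B3LYP-D3(BJ)/def2-SVP in the gas phase that comes to 32.7 kcal/mol.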